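`FC(c1cc(CNC(=O)[C@H:6]2[N:5]([CH2:4]c3c(C2)cccc3)[C:3]([CH3:2])=[O:1])cc(C(F)(F)F)c1)(F)F`

Every bond and the stereocentre at C6 stay the same on both sides of this step, and the start and end share a single drawing: `FC(c1cc(CNC(=O)[C@H:6]2[N:5]([CH2:4]c3c(C2)cccc3)[C:3]([CH3:2])=[O:1])cc(C(F)(F)F)c1)(F)F`. What happens here is a turn around the carbon-nitrogen bond of a tertiary amide. The moving part is C3-N5, which joins the acetyl group, made up of carbonyl carbon C3, oxygen O1 and methyl carbon C2, to the ring nitrogen N5. Energies and geometries are those of the neural network potential OrbMol v2. N5 sits in a saturated ring fused to a benzene ring. Flanking it are C4, a methylene attached to that benzene ring, and C6, a methine carrying the side chain, a benzyl amide whose aromatic ring bears trifluoromethyl groups. The acetyl group turns while this ring and its side chain ride along. The drawing leaves several things open. Which ring neighbour sits on the side of O1 at each end of the turn? Does N5 stay in the plane of its substituents on the way over? How far does C3-N5 stretch at the top? What does the climb cost, and where does the final form land? C4 and C6 trade places: C4 is on the side of O1 at the start, C6 at the end. The dihedral angle O1-C3-N5-C4 is about -5° at the start, 64° in the transition state and about 175° at the end. The torsion O1-C3-N5-C6 goes from about -175° at the start to -65° in the transition structure and to about 10° at the end. At the saddle point C4 and C6 straddle the carbonyl plane and lean toward O1. The sum of the three bond angles at N5 goes from 360° at the start to about 335° in the transition structure and to 358° at the end. The potential was fitted to ωB97M-V in def2-TZVPD. C3-N5 stands at 1.45 Å at the saddle, against 1.37 Å at the start and 1.37 Å at the end. On the acetyl side, C3-O1 is 1.22 Å at the start, 1.20 Å in the transition state and 1.22 Å at the end, and C3-C2 is 1.50 Å at the saddle, against 1.51 Å at the start and 1.51 Å at the end. Now for the energies. Barriers count from the starting minimum, in gas-phase electronic energy. The turn climbs over a barrier of 16.4 kcal/mol. The path was followed from one initial conformer. Counted from the start, the final form is 1.2 kcal/mol higher. That leaves 15.2 kcal/mol for the reverse step. Just one of the two paths over the top was calculated.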